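Could you walk me through this step, starting from the drawing: `Cl[C:9]1=[C:1](Oc2ccccc2)[O:5][C:8](=[O:6])[C:10]1=[O:4]>>[O+:6]#[C-:8].Cl[C:9]([C:1](Oc1ccccc1)=[O:5])=[C:10]=[O:4]`?

Gladly, and we begin with what sits on each ring atom. The reactant holds a five-membered ring with one oxygen in it. C1 carries the phenoxy group and is bonded to the ring oxygen O5. Next to C1 stands C9, which carries the chlorine and is joined to C1 by a double bond. On its other side C9 is bonded to C10, a carbonyl carbon bearing O4. C8 stands between C10 and O5, and it is a carbonyl carbon as well, bearing O6. On the right of the arrow, C8 and O6 stand alone as carbon monoxide. The remaining atoms form an open chain in which C1 bears the phenoxy group and O5, C9 bears the chlorine, and C10 bears O4.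

As drawn, from left to right, this step is a loss of carbon monoxide from a furan-2,3-dione to an alpha-oxoketene.

Now compare the two sides. O5-C8 breaks, C8-C10 breaks, and no bond forms. O5-C1 rises to a double bond, C9-C1 drops to a single bond, C10-C9 rises to a double bond, and C8-O6 rises to a triple bond.

What should one expect from these structures alone? Here is what a forecaster expected before any calculation. The forecaster judged that the two bonds to C8 would be unequal. Stretching O5-C8 should let O5 take up negative charge, and that charge should spread over C1 and the C9 double bond. The forecaster argued that breaking C8-C10 would give little relief, with acylium character on C8 and carbanion character on C10. The forecaster concluded that the ring would open at O5-C8, and that C8-C10 would lengthen decisively only once C8 had begun to swing away. The forecaster pictured one transition state on a path in two stages: ring opening, then carbonyl loss. The products were expected to lie above the reactant in electronic energy, and the transition state should then be central. The forecaster also expected conjugation developing in the opening ring to keep the barrier down, even with two bonds to break.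

Now we can walk along the path, and two conventions come in here. Energies are given in electronic energy at B3LYP-D3(BJ)/def2-SVP in the gas phase, unless something else is named, and a barrier is counted from the minimum at the reactant end of the path. Bond orders are Wiberg bond orders in the IAO basis.

The bonds to watch are the two ring bonds on C8, and the place to watch them is close to the top of the climb. At 50% of the stretch of the path in which the bonds change the electronic energy at B3LYP-D3(BJ)/def2-SVP in the gas phase is 20.5 kcal/mol above the minimum at the reactant end of the path, with O5-C8 at 2.15 Å (bond order 0.19), C8-C10 at 2.01 Å (0.40).

Where exactly is the saddle point? The transition state lies at 51% of the stretch of the path in which the bonds change.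

How high does it stand? Here the calculation finds a 20.5 kcal/mol barrier in electronic energy above the minimum at the reactant end of the path at B3LYP-D3(BJ)/def2-SVP in the gas phase. Right beside it comes a 20.1 kcal/mol barrier in electronic energy above the minimum at the reactant end of the path at ωB97M-V/def2-TZVP//B3LYP-D3(BJ)/def2-SVP in the gas phase. For the height, the blind forecast of 30.0 kcal/mol for the barrier in electronic energy above the minimum at the reactant end of the path at B3LYP-D3(BJ)/def2-SVP in the gas phase lies 9.5 kcal/mol over the calculated value.

Next comes the place of the saddle point among the bond changes. The blind forecast that the transition state would be central does not hold: judged by how far the bond changes have come, the transition state is late.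

Which of the two ring bonds moves ahead of the other? O5-C8 reaches half of its change at 20% of the stretch of the path in which the bonds change. C8-C10 reaches half of its change at 48% of that stretch. The blind forecast that O5-C8 would change before C8-C10 along the path holds: along the path O5-C8 changes before C8-C10.

And what is the overall shape of the path? The forecast that the path would run in two stages does not hold: the path has a single stage.

Then look at the same two bonds on the far side of the saddle point. At 74% of the stretch of the path in which the bonds change the electronic energy at B3LYP-D3(BJ)/def2-SVP in the gas phase is 18.6 kcal/mol above the minimum at the reactant end of the path, with O5-C8 at 2.35 Å (bond order 0.10), C8-C10 at 2.36 Å (0.15). At 74% of that stretch the path is not yet at its end: the energy there lies 8.0 kcal/mol above the minimum at the product end of the path. For the whole step there is a 10.6 kcal/mol reaction energy in electronic energy between the minima at the two ends of the path at B3LYP-D3(BJ)/def2-SVP in the gas phase.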